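Student: How high is the barrier for opening this three-membered ring with a shift of the vinyl group, and how well can one guess it from the drawing alone?

Let us begin with what the forecaster could see, and what not. It saw the reactant `[H]/N=[C:3]1/[C:6](O)([CH:1]=C)[CH:7]1C` and the product `[H]/N=[C:3]([CH:1]=C)\[C:6](O)=[CH:7]/C`, the list of bonds that change, and the method. It saw no number of the calculation.

The drawing itself says this much. In the reactant C3, C6 and C7 make up a ring of three carbon atoms. C3 carries the exocyclic imine nitrogen, C6 carries the hydroxyl group and the vinyl group through C1, and C7 carries the methyl group. Between reactant and product C3-C7 breaks, C6-C1 breaks, C3-C1 forms, and C6-C7 rises to a double bond. The product is an open chain. The reacting atoms C1, C3, C6 and C7 form a ring of four atoms at the transition state.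

Now the reasoning from the structures. The forecaster pictured the ring opening at the bond between the imine carbon and the methyl-bearing carbon, with the vinyl group expected to shift across in the same motion. It reasoned that the vinyl group could bridge its old and its new carbon through its own pi system. The forecaster expected the ring bond to be largely broken at the saddle point, and it expected the new bond to be only partly made. The forecaster argued that breaking two carbon-carbon bonds at once would be costly, and it thought that the substituents would compensate only in part. On the other hand it expected the product to lie below the reactant, since the small ring would be gone and a conjugated chain would be gained. Weighing both, the forecaster guessed a central transition state.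

With that in hand we turn to the geometry. At the saddle point the calculation gives 1.80 Å for C6-C1 and 2.50 Å for C3-C7 and 1.99 Å for C3-C1 at the transition state. On the two breaking bonds: C6-C1 at the transition state, 1.80 Å, is shorter than C3-C7, 2.50 Å.

For the electronic side a convention is needed: bond orders are Wiberg bond orders in the IAO basis and charges are IAO charges, at B3LYP-D3(BJ)/def2-SVP on the data set's geometries. The calculation gives a bond order of 0.24 for C3-C7 at the transition state and a bond order of 0.42 for C3-C1. The bond that holds the vinyl group shows a bond order of 0.51 for C6-C1, and the ring bond that stays has a bond order of 1.29 for C6-C7. On how far each has come: C3-C7 has made 77% of its change in bond order, and C3-C1 has made 39% of its change in bond order. For the third bond, C6-C1 has made 50% of its change in bond order. On the ring bond and the new bond: C3-C7 is further along than C3-C1 at the transition state. Over all three, the three forming and breaking bonds have made 55% of their change in bond order on average at the transition state. The charges give C7 with a charge of -0.34 e and C6 with a charge of 0.24 e.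

Now your question about height. A word on the convention: unless something else is named, an energy here is an electronic energy at B3LYP-D3/TZVP in the gas phase, and a barrier is counted from the reactant as the data set optimised it on its own. The energies are the RGD1 data set's own, at B3LYP-D3/TZVP; the set assigned the saddle point to this reaction with a trained classifier and reports no path followed from it at a DFT level; bond orders and charges are ours, at B3LYP-D3(BJ)/def2-SVP on the data set's geometries. The data set lists this step in the opposite direction: the side told here as the reactant is the one that it lists as the product, and the barrier told here is counted from the data set's own energies of the saddle point and of that side. The calculation gives a barrier in electronic energy at B3LYP-D3/TZVP in the gas phase (above the reactant as the data set optimised it on its own) that comes to 74.7 kcal/mol. For the two sides it gives a -25.1 kcal/mol reaction energy in electronic energy at B3LYP-D3/TZVP in the gas phase (between the molecules of the two sides, each as the data set optimised it on its own). The way back has a reverse barrier in electronic energy at B3LYP-D3/TZVP in the gas phase (above the product as the data set optimised it on its own) that comes to 99.8 kcal/mol.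

That leaves the verdicts, item by item. On the look of the saddle point: the blind forecast that the transition state would be central holds: this is a central transition state. On the ring bond: the blind forecast of 2.35 Å for C3-C7 at the transition state is 0.15 Å shorter than the calculated value and counts as a hit. On the new bond: the forecast of 2.20 Å for C3-C1 is 0.21 Å longer than the calculated value. On the height: the blind forecast of 38.0 kcal/mol for the barrier in electronic energy at B3LYP-D3/TZVP in the gas phase (above the reactant as the data set optimised it on its own) lies 36.7 kcal/mol under the calculated value.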